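Notes to self on this step, drawing before anything else: `C/[N+:4]([O-:7])=[CH:8]/c1ccc(Cl)cc1.C[C:5]#[C:6]C(F)(F)F>>C[N:4]1[O:7][C:6](C(F)(F)F)=[C:5](C)[C@@H:8]1c1ccc(Cl)cc1`. On the nitrone, N4 carries a methyl group and the formal positive charge, O7 carries the formal negative charge, and C8 carries a hydrogen and the chlorophenyl ring. On the alkyne, C5 carries a methyl group and C6 a trifluoromethyl group.

The step drawn here, read from left to right, is a 1,3-dipolar cycloaddition of a nitrone to an alkyne.

Reading the product against the reactants, C8-C5 forms and O7-C6 forms, so the drawn product has a five-membered ring of N4, O7, C6, C5 and C8. C8-N4 drops to a single bond. C5-C6 is a triple bond on the left and a double bond on the right. At the saddle point the reacting atoms form a ring of five atoms.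

The saddle point and the minima on both sides were optimised at B3LYP-D3(BJ)/def2-SVP, and every other level here is a single point on those geometries. Open questions: how high is the barrier at the geometry's own level, what does each other level give for it, and what does the reaction energy come to each time?

Here the level is B3LYP-D3(BJ)/def2-SVP in the gas phase, energies are told in electronic energy and a barrier is measured from the separated molecules, save where something else is named. For the geometry's own level, the calculation finds a barrier of 9.3 kcal/mol in electronic energy above the separated molecules at B3LYP-D3(BJ)/def2-SVP in the gas phase. The two ends of the step are separated by a reaction energy that comes to -43.4 kcal/mol in electronic energy between the separate, relaxed molecules of the two sides at B3LYP-D3(BJ)/def2-SVP in the gas phase.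

Now the single points, one level at a time. The saddle point carries a barrier of 19.2 kcal/mol in electronic energy above the separated molecules at B3LYP/def2-SVP//B3LYP-D3(BJ)/def2-SVP in the gas phase. For the two ends, I note a reaction energy that comes to -34.8 kcal/mol in electronic energy between the separate, relaxed molecules of the two sides at B3LYP/def2-SVP//B3LYP-D3(BJ)/def2-SVP in the gas phase. What is the dispersion term worth here? At B3LYP-D3(BJ)/def2-SVP, in electronic energy, the D3(BJ) dispersion term lowers the barrier, counted from the separated molecules, by 9.9 kcal/mol.

On to the next name on my list. This saddle point now shows a barrier of 15.5 kcal/mol in electronic energy above the separated molecules at M06-2X/def2-TZVP//B3LYP-D3(BJ)/def2-SVP in the gas phase. The two ends come out with a reaction energy that comes to -42.5 kcal/mol in electronic energy between the separate, relaxed molecules of the two sides at M06-2X/def2-TZVP//B3LYP-D3(BJ)/def2-SVP in the gas phase. Going from B3LYP-D3(BJ)/def2-SVP to M06-2X/def2-TZVP//B3LYP-D3(BJ)/def2-SVP, in electronic energy in the gas phase, raises the barrier, counted from the separated molecules, by 6.2 kcal/mol.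

One level remains. Here the saddle point shows a barrier of 14.7 kcal/mol in electronic energy above the separated molecules at ωB97X-D/6-311+G(d,p)//B3LYP-D3(BJ)/def2-SVP in the gas phase. The two ends come out with a reaction energy that comes to -44.2 kcal/mol in electronic energy between the separate, relaxed molecules of the two sides at ωB97X-D/6-311+G(d,p)//B3LYP-D3(BJ)/def2-SVP in the gas phase. Going from B3LYP-D3(BJ)/def2-SVP to ωB97X-D/6-311+G(d,p)//B3LYP-D3(BJ)/def2-SVP, in electronic energy in the gas phase, raises the barrier, counted from the separated molecules, by 5.4 kcal/mol.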